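The bonds to be made and broken are read off the labelled reaction `C[C:9](C)=[N+:8]=[N-:4].FC(F)(F)[C:6]#[N:5]>>C[C:9]1(C)[N:8]=[N:4][N:5]=[C:6]1C(F)(F)F`. As drawn, from left to right, this step is a 1,3-dipolar cycloaddition of a diazo compound to a nitrile. The diazo compound `C[C:9](C)=[N+:8]=[N-:4]` is a chain of three atoms, C9, N8 and N4. C9 carries two methyl groups and is joined to N8 by a double bond, N8 bears a formal positive charge, and the terminal N4 bears a formal negative charge. The nitrile `FC(F)(F)[C:6]#[N:5]` has a triple bond between C6 and N5; C6 carries a trifluoromethyl group, and N5 stands at the end of the molecule with nothing else attached. Two bonds form, C9-C6 and N4-N5, and each joins one end of the three-atom chain to one atom of the nitrile. The carbon end of the diazo compound is thus bonded to the nitrile carbon, and its terminal nitrogen to the nitrile nitrogen. No bond breaks as drawn. C9-N8 drops to a single bond. C6-N5 is a triple bond in the nitrile and a double bond in the product. N8 and N4 are joined by a double bond as drawn on each side of the arrow. At the saddle point the reacting atoms form a ring of five atoms. The product `C[C:9]1(C)[N:8]=[N:4][N:5]=[C:6]1C(F)(F)F` is a neutral five-membered ring with no formal charges: C9 is a ring carbon bearing both methyl groups, and C6 bears the trifluoromethyl group. On geometries from B3LYP-D3(BJ)/def2-SVP throughout: electronic energies in the gas phase, with barriers from the separated molecules. -1.4 kcal/mol: by so much this step's barrier moves from M06-2X/def2-TZVP, 8.9 kcal/mol, to ωB97M-V/def2-TZVP, 7.5 kcal/mol. That move has a median of -1.8 kcal/mol in its class (47 steps computed alike) and runs from -2.9 kcal/mol to -1.0 kcal/mol in eight of ten: this step lies inside that span. In eight of ten or more of these steps the class's median, added to the barrier at M06-2X/def2-TZVP, gave the barrier at ωB97M-V/def2-TZVP to within 1.1 kcal/mol: on a next step of the class computed alike allow for that much. For this step too the sum came within the allowance: 7.1 kcal/mol, 0.4 kcal/mol from its barrier at ωB97M-V/def2-TZVP; with nothing added the two barriers lie 1.4 kcal/mol apart; this step is one of the 47 steps counted.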